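`FC(F)[C:2]([CH:3]=[C:1]=[O:9])=[O:8].[CH2:4]=[O:6]>>FC(F)[C:2]1=[CH:3][C:1](=[O:9])[O:6][CH2:4][O:8]1`

`FC(F)[C:2]([CH:3]=[C:1]=[O:9])=[O:8].C[CH:4]=[O:6]>>C[C@H:4]1[O:8][C:2](C(F)F)=[CH:3][C:1](=[O:9])[O:6]1`

The pair shown is made of two reactions of a single class: from left to right as drawn, a [4+2] cycloaddition of an alpha-oxoketene with a carbonyl compound to a 1,3-dioxin-4-one each time.

The hydrogen member and the methyl member have one and the same alpha-oxoketene on the left-hand side: its ketene carbon C1 bears O9 and is bonded to C3, and C3 is bonded to the ketone carbon C2, which bears O8 and a difluoromethyl group. The partner on that side is, in each member, a carbonyl compound with C4 double-bonded to O6. The right-hand side of each member is a single molecule, a six-membered ring of C2, C3, C1, O6, C4 and O8. That ring has two bonds that the left-hand side lacks: O8-C4 and C1-O6. No bond is gone entirely. In both members C4-O6, O8-C2 and C3-C1 each drops to a single bond, and C2-C3 rises to a double bond. The one group that is changed stands on C4, an atom whose bonds change: a hydrogen in the hydrogen member, a methyl group in the methyl member. On the left-hand side C4 is the carbonyl carbon of the partner; on the right-hand side it is the ring carbon between O6 and O8.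

Reactants and products keep the structures optimised at B3LYP-D3(BJ)/def2-SVP, where their harmonic frequencies are computed as well; lower means further towards the negative; at 1.0 kcal/mol or less apart, two reaction energies are too close to call; neither the level nor the medium changes: each number is a reaction energy at B3LYP-D3(BJ)/def2-SVP in the gas phase; right-hand side less left-hand side, taken between the separate, relaxed molecules of the two sides: that is either member's reaction energy; in the free energies the temperature is 298.15 K and each molecule is an ideal gas at 1 atm; two molecules end as one in both reactions: translation and rotation are given up for vibration, a loss of entropy that the free energy counts and the electronic energy does not.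

The hydrogen member's reaction energy in electronic energy amounts to -34.9 kcal/mol, the methyl member's to -32.2 kcal/mol: the hydrogen member is lower in reaction energy by 2.7 kcal/mol.

In free energy, -15.7 kcal/mol is computed as the reaction energy of the hydrogen member, -12.6 kcal/mol as that of the methyl member; the hydrogen member's reaction energy is the lower of the two, by 3.1 kcal/mol.

Subtracting the hydrogen member's reaction energy from the methyl member's gives the energy of a formal exchange: the methyl member's reaction forwards, the hydrogen member's backwards.

Between electronic energy and free energy the shifts in reaction energy are +19.2 kcal/mol for the hydrogen member, +19.6 kcal/mol for the methyl member; the difference between the two changes by 0.4 kcal/mol, from +2.7 kcal/mol to +3.1 kcal/mol.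

For 824 pairs from 468 reactions of the class, a pair's difference changes by a median of 0.4 kcal/mol, against 19.7 kcal/mol for a reaction energy alone, both as sizes; in eight pairs out of ten the change is 0.8 kcal/mol or less; for the 551 pairs that can be ranked in electronic energy, the ranking in free energy is the same in 498, reversed in 3 and too close to call in 50; this pair was itself counted.

In the case of one more pair from this class, the difference in electronic energy serves as the estimate in free energy, to within 0.8 kcal/mol eight times out of ten; the lower member stays the lower in 498 of 551 pairs that can be ranked; one reaction energy alone shifts by 19.7 kcal/mol in the median, at least double the 0.4 kcal/mol of a difference; agreement between the two settings is counted; the accuracy of the harmonic treatment is a separate matter.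

In this pair the difference changes by 0.4 kcal/mol, within the rule's 0.8 kcal/mol; the hydrogen member stays the lower member, in electronic energy and in free energy.

How often such an estimate holds was counted on some computed cases of the class; for further cases it may hold less often.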